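The bonds to be made and broken are read off the labelled reaction, `C/[C:3]([N:8]=[N+:1]=[N-:4])=[N:2]\c1ccc(F)cc1>>C[c:3]1[n:8][n:1][n:4][n:2]1-c1ccc(F)cc1`. One bond forms, N2-N4, and no drawn bond breaks. In the same step N2-C3 and N1-N8 drop to single bonds and C3-N8 rises to a double bond. As drawn, from left to right, this step is an azide-tetrazole ring closure.

On the left stands an open chain. C3 carries the methyl group and is joined to N2 by a double bond and to N8 by a single bond. N2 carries the fluorophenyl group. From N8 the azide unit runs on through N1, which bears a formal positive charge, to N4, which bears a formal negative charge. N2 and N4 are linked only through C3, N8 and N1, and these five atoms make up the chain that closes. On the right, C3, N8, N1, N4 and N2 form one five-membered ring of one carbon and four nitrogens, and the drawing has lost its formal charges. The methyl group stays on C3 and the fluorophenyl group stays on N2; neither group nor the fluorine atom carries a bond that changes. N4 goes from one bonded neighbour to two, and N2 from two bonded neighbours to three.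

The structures leave several things open. Where on the path does the transition state lie? How high is the barrier? In how many stages does the path run? How far apart do N2 and N4 stand along the way, and what bond order does the new bond carry? What energy separates the two ends of the path?

What follows is electronic energy at B3LYP-D3(BJ)/def2-SVP in the gas phase wherever nothing else is named, with each barrier counted from the minimum at the reactant end of the path. Bond orders are Wiberg bond orders in the IAO basis and charges are IAO charges.

The distance to watch is the one between N2 and N4, the two atoms of the bond that forms. 25% into the stretch of the path in which the bonds change, the electronic energy at B3LYP-D3(BJ)/def2-SVP in the gas phase stands at 13.9 kcal/mol above the minimum at the reactant end of the path; N2-N4 is 2.25 Å long (bond order 0.26).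

The next thing to locate is the highest point of the energy profile. The transition state comes at 33% of the stretch of the path in which the bonds change. Judged by how far the bond changes have come, the transition state is early. The transition state stands at a barrier in electronic energy above the minimum at the reactant end of the path at B3LYP-D3(BJ)/def2-SVP in the gas phase that comes to 14.1 kcal/mol. Right beside it goes a barrier in electronic energy above the minimum at the reactant end of the path at ωB97M-V/def2-TZVP//B3LYP-D3(BJ)/def2-SVP in the gas phase that comes to 14.8 kcal/mol.

The number of stages comes next: the path runs in one stage.

The new bond itself is the next thing to follow along the path. N2-N4 is half changed at 58% of the stretch of the path in which the bonds change.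

One more look at the same pair of atoms closes the stretch. 99% into the stretch of the path in which the bonds change, the electronic energy at B3LYP-D3(BJ)/def2-SVP in the gas phase stands at 6.4 kcal/mol below the minimum at the reactant end of the path; N2-N4 is 1.43 Å long (bond order 1.11). The point at 99% of that stretch is not the path's end: its energy stands 5.3 kcal/mol above the minimum at the product end of the path. The step has a reaction energy in electronic energy between the minima at the two ends of the path at B3LYP-D3(BJ)/def2-SVP in the gas phase that comes to -11.7 kcal/mol.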